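What barrier does the reaction `[CH:9]#[N+:1][NH-:2].CN(C)C(=O)[C:3](C)=[CH2:6]>>CN(C)C(=O)[C@:3]1(C)[CH:9]=[N:1][NH:2][CH2:6]1` have, how is it corrected, and what margin belongs on a further reaction of its class? The step drawn here, read from left to right, is a 1,3-dipolar cycloaddition of a nitrile imine to an alkene.

The nitrile imine `[CH:9]#[N+:1][NH-:2]` is the parent of its kind: C9 bears one hydrogen and is triply bonded to N1, N1 carries the formal positive charge and bears no hydrogen, and N2 carries the formal negative charge and bears one hydrogen. No carbon substituent sits on either nitrogen, and none sits on C9. The alkene `[CH2:6]=[C:3](C)C(=O)N(C)C` has its two ends substituted differently. Its C3 bears a methyl group and a dimethylamide group, attached through the carbonyl carbon, and is doubly bonded to C6. C6 is a methylene end, with two hydrogens and no other group. The dimethylamide group has two methyl groups on its nitrogen, and none of its atoms is among the reacting ones.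

Two bonds form in the step, both between the two molecules. C9-C3 joins the carbon end of the nitrile imine to the substituted alkene carbon. N2-C6 joins the nitrogen end to the methylene end. C9-N1 drops from a triple to a double bond. C3-C6 drops to a single bond. N1-N2 is drawn as a single bond on both sides of the arrow.

The product `CN(C)C(=O)[C@:3]1(C)[CH:9]=[N:1][NH:2][CH2:6]1` is a neutral five-membered ring of C3, C9, N1, N2 and C6, with both formal charges gone. In this ring C9 bears one hydrogen and a double bond to N1, N2 bears its hydrogen, and C3 bears four carbon neighbours: the methyl carbon, the carbonyl carbon, C9 and C6. C3 is drawn as a stereocentre with one configuration.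

B3LYP-D3(BJ)/def2-SVP for energies, geometries and harmonic frequencies alike, ideal gases at 298.15 K and 1 atm each; in this class two molecules meet at the saddle point, and barriers count from the separated molecules. A Gibbs free energy of activation adds to the electronic barrier the changes in zero-point energy, thermal enthalpy and, times minus the temperature, entropy. The barrier goes from 4.4 kcal/mol in electronic energy to 18.2 kcal/mol in free energy: by +13.8 kcal/mol. By itself the entropy term is +13.0 kcal/mol: two molecules that moved freely are one unit at the saddle point, and that motion is now vibration. Over 176 counted reactions of the class: a median of +13.2 kcal/mol, +12.5 kcal/mol to +14.3 kcal/mol for four in five; here it lies inside that range. Adding 13.2 kcal/mol to the electronic barrier of each of these reactions gave the one in free energy to within 1.1 kcal/mol in at least four cases in five: the margin to keep. Here: 4.4 kcal/mol plus 13.2 kcal/mol makes 17.6 kcal/mol, against 18.2 kcal/mol computed: 0.6 kcal/mol apart, inside the margin.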